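The forecaster's first thought on seeing the structures went to the three-membered ring in `C[C:6](=[O:5])[C:7](C)=[CH2:9].C1[O:8][CH:10]1[CH3:11]>>C/[C:6]([OH:5])=[C:7](\C)[CH2:9][O:8]C[CH:10]=[CH2:11]`. Partner A is `[CH2:9]=[C:7](C)[C:6](C)=[O:5]`, which bears O5, C6, C7 and C9, and partner B is `[CH3:11][CH:10]1C[O:8]1`, which bears H11, O8, C10 and C11. In partner B the ring holds O8, C10 and one further carbon, and C10 bears the methyl carbon C11 with its hydrogen H11. In partner A the carbonyl oxygen O5 sits on C6, and C7 carries the terminal methylene carbon C9. Two bonds form, O8-C9 and H11-O5, and two break, C11-H11 and C10-O8. The product has a double bond between C6 and C7 and another between C10 and C11, while C6-O5 and C7-C9 have dropped from double to single bonds, and O5 now bears the former H11.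

The forecaster reasoned that the ring would be torn open while H11 passed to O5 and O8 closed onto C9. It thought of C9 as the natural site for oxygen attack and of O5 as a good hydrogen acceptor. The forecaster argued that a cyclic array of eight atoms would be large and floppy and would cost a good deal of organization. It reasoned that the price would include breaking a strong carbon-hydrogen bond at an unactivated methyl group and a ring carbon-oxygen bond in the same step. The methyl hydrogen was thought to have no conjugation to stabilize its departure until the ring bond was largely broken. The forecaster concluded that a step with these costs and no catalysis would need a barrier of the kind expected for multi-bond rearrangements that look thermally forbidden. The carbon-hydrogen bond was thought to be substantially stretched at the transition state. The forecaster expected the new oxygen-carbon bond to C9 to be still long, with oxygen attack trailing the ring opening. The forecaster weighed the stretched bond against the partly formed one and concluded that the transition state would sit midway between reactants and product.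

The calculation locates a saddle point with a single imaginary frequency of 565i cm-1, and the path has a single stage. For the transferring hydrogen, the computed path starts with C11-H11 at 1.10 Å at the reactant end of the path and the saddle point has C11-H11 at 1.18 Å at the transition state. The forecast of 1.35 Å for C11-H11 was 0.17 Å too long. For the new bond to C9, the path ends with O8-C9 at 1.42 Å at the product end of the path, and the optimised transition state has O8-C9 at 1.65 Å at the transition state. The forecast of 2.05 Å for O8-C9 was 0.40 Å too long. The ring bond starts with C10-O8 at 1.43 Å at the reactant end of the path and stands at the saddle point with C10-O8 at 1.90 Å at the transition state. On the receiving side the transition state has H11-O5 at 1.57 Å, and the path ends with H11-O5 at 0.97 Å at the product end of the path.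

How far has each bond come? The charges are IAO charges and the bond orders are of Wiberg's kind, in the IAO basis, at B3LYP-D3(BJ)/def2-SVP. O8-C9 has made 66% of its change in bond order at the transition state, and C10-O8 has made 57% of its change in bond order. By this measure, the guess that oxygen attack would trail the ring opening does not hold. C11-H11 has made 27% of its change in bond order, and H11-O5 has made 22% of its change in bond order. The four forming and breaking bonds have made 43% of their change in bond order on average. The blind forecast that the transition state would be central holds: this is a central transition state. The sequence along the reaction coordinate comes next: along the path C10-O8 changes before C11-H11, and along the path C11-H11 and H11-O5 change together.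

Between the two molecules, partner B has given up 0.18 e of charge at the transition state, and partner A has taken up 0.18 e of charge at the transition state. The terminal carbon has -0.26 e on C9 at the reactant end of the path and then -0.07 e on C9 at the transition state. The carbonyl oxygen has -0.43 e on O5 at the reactant end of the path and then -0.52 e on O5 at the transition state. On the orbital side, the gap from the HOMO of partner B to the LUMO of partner A at B3LYP-D3(BJ)/def2-SVP, 5.8 eV, is smaller than the gap from the HOMO of partner A to the LUMO of partner B at B3LYP-D3(BJ)/def2-SVP, 8.6 eV.

The energy account remains. Barriers are counted from the separated molecules; unless something else is named they are given in electronic energy, in the gas phase, at ωB97M-V/def2-TZVP//B3LYP-D3(BJ)/def2-SVP. The electronic distortion energy of partner A at B3LYP-D3(BJ)/def2-SVP in the gas phase, 19.9 kcal/mol, is smaller than that of partner B, 32.7 kcal/mol. The 19.9 kcal/mol of electronic energy to distort partner A, the 32.7 kcal/mol of electronic energy to distort partner B and the electronic interaction energy of -13.2 kcal/mol between them add up to the barrier of 39.4 kcal/mol in electronic energy above the separated molecules at B3LYP-D3(BJ)/def2-SVP in the gas phase. For the step as a whole the calculation arrives at a barrier of 50.4 kcal/mol in electronic energy above the separated molecules at ωB97M-V/def2-TZVP//B3LYP-D3(BJ)/def2-SVP in the gas phase. The blind forecast of 50.0 kcal/mol for the barrier in electronic energy above the separated molecules at ωB97M-V/def2-TZVP//B3LYP-D3(BJ)/def2-SVP in the gas phase was 0.4 kcal/mol too low, which counts as a hit.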